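The forecaster could see the drawing of the step and the bonds that change in it; it could see no energy, no length and no bond order of the calculation. The step in question is `N#CC/C=[C:6]1/[CH2:3][C:5](=O)[O:9]1>>N#CCC=[C:6]=[CH2:3].O=[C:5]=[O:9]`. On the left stands a four-membered ring of C3, C5, O9 and C6. C5 also bears a carbonyl oxygen, C3 is a methylene, and C6 bears an exocyclic double bond to a chain that ends in the cyano group. On the right stand an allene and carbon dioxide. The drawing demands that C3-C5 and O9-C6 break. C3-C6 rises to a double bond, and C5-O9 rises to a double bond.

The step drawn here, read from left to right, is a loss of carbon dioxide from a 4-alkylidene beta-lactone to an allene.

A sceptic needs three things from here: the height of the barrier, the length of each breaking bond at the saddle point, and the place of that saddle point on the path.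

The forecaster reasoned that O9-C6 was stiff as part of a conjugated enol ester. It reasoned that breaking this bond early would be costly because a cation at C6 would be very poor. It argued that breaking C3-C5 sooner would be more tolerable because negative character at C3 could spread into the alkene at C6. The forecaster expected C3-C5 to be far along toward broken and O9-C6 to be only moderately stretched. The forecaster reasoned that forming carbon dioxide would help and that breaking two strong sigma bonds would stand against it; it judged the barrier from that balance. The forecaster concluded that the transition state would be late because the carbon-carbon bond would be largely broken and C5 would be close to linear.

Now the structures themselves. What kind of point crowns the path? It is a saddle point with a single imaginary frequency of 813i cm-1. Which motion does that mode carry? C3-C5 makes up 63% of the stretching of the two breaking bonds in the imaginary mode, and O9-C6 makes up 37% of the stretching of the two breaking bonds in the imaginary mode.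

What length does the carbon-carbon bond reach? The ring holds C3-C5 at 1.53 Å at the reactant end of the path, and the optimised saddle point has C3-C5 at 1.80 Å at the transition state. For this bond, the forecast of 2.15 Å for C3-C5 came out 0.35 Å too long.

And the carbon-oxygen bond of the ring? The ring starts from O9-C6 at 1.40 Å at the reactant end of the path, and the saddle point shows O9-C6 at 2.13 Å at the transition state. The forecast of 1.80 Å for O9-C6 came out 0.33 Å too short.

Lengths leave open how much of each bond remains. For what comes next, the bond orders are of Wiberg's kind, in the IAO basis and the charges are IAO charges, at B3LYP-D3(BJ)/def2-SVP. The saddle structure has C3-C5 with a bond order of 0.54 at the transition state and O9-C6 with a bond order of 0.20. The other two ring bonds appear as C3-C6 with a bond order of 1.31 and C5-O9 with a bond order of 1.47. Where does the charge stand on the ring oxygen? The calculation has -0.34 e on O9 at the reactant end of the path and -0.52 e on O9 at the transition state.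

How far has each breaking bond travelled toward the products? C3-C5 has covered 43% of the way to its product bond order at the transition state, and O9-C6 has covered 79% of the way to its product bond order. On average the two breaking bonds stand at 61% of their change in bond order. Looking at the sequence, along the path O9-C6 changes before C3-C5, and along the path the bonds change in one stage. As to where the saddle point lies on the path, the blind forecast that the transition state would be late holds: the transition state is late.

Only now the energies, and a sceptic asks what each one is counted from. What follows is free energy (low modes after Grimme, 1 atm) at ωB97M-V/def2-TZVP on geometries from B3LYP-D3(BJ)/def2-SVP in the gas phase wherever nothing else is named, with each barrier counted from the minimum at the reactant end of the path. The whole step comes with a -5.9 kcal/mol reaction energy in free energy (low modes after Grimme, 1 atm) between the minima at the two ends of the path at ωB97M-V/def2-TZVP//B3LYP-D3(BJ)/def2-SVP in the gas phase.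

Does the surrounding medium move the barrier? Going from the gas phase to a conductor-like polarizable continuum model of acetonitrile at B3LYP-D3(BJ)/def2-SVP, in electronic energy, lowers the barrier, counted from the reactant at its lowest located minimum, by 2.0 kcal/mol. As a second test, going from the gas phase to a conductor-like polarizable continuum model of toluene at B3LYP-D3(BJ)/def2-SVP, in electronic energy, moves the barrier, counted from the reactant at its lowest located minimum, by 1.0 kcal/mol, which counts as about the same.

How high is the barrier itself, and how much hangs on the functional? With the saddle point and the minima on both sides kept as optimised at B3LYP-D3(BJ)/def2-SVP, the barrier in free energy (low modes after Grimme, 1 atm) above the minimum at the reactant end of the path in the gas phase comes to 43.9 kcal/mol at B3LYP-D3(BJ)/def2-SVP, 49.0 kcal/mol at M06-2X/def2-TZVP, 49.4 kcal/mol at PBE0-D3(BJ)/def2-SVP, 48.2 kcal/mol at ωB97X-D/def2-TZVP and 47.9 kcal/mol at ωB97M-V/def2-TZVP. The blind forecast of 42.0 kcal/mol for the barrier in free energy (low modes after Grimme, 1 atm) above the minimum at the reactant end of the path at ωB97M-V/def2-TZVP//B3LYP-D3(BJ)/def2-SVP in the gas phase came out 5.9 kcal/mol too low.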